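Let us put the step on the board and look at it for a while: `c1cc(-c2csc(n2)N(Cc2ccccc2)[c:7]2[cH:2][c:8](ccc2)SC)cc(Cl)c1.[CH3:3]>>s1cc(nc1N(Cc1ccccc1)[C:7]1=CC=C[C:8](SC)[C@H:2]1[CH3:3])-c1cc(Cl)ccc1`. The forecaster pictured the new ring radical with its spin on C7, C8 and the carbon opposite C2. It reasoned that the neighbours of C2 should share that spin through their lone pairs. The forecaster thought the sulfur on C8 would help well. It expected moderate help from the nitrogen on C7 because that lone pair should be partly committed to the thiazole ring. The forecaster argued that the amine with its benzyl and thiazolyl arms could get in the way of the incoming methyl. It judged that penalty small. The forecaster concluded that gain and cost should nearly cancel. It expected an enthalpic barrier slightly below that of a plain benzene ring. The forecaster reasoned that two species joining into one in the gas phase should pay in translational and rotational entropy. It concluded that the free-energy barrier would be nearly all entropic in origin. The forecaster reasoned that the addition should be clearly exothermic and that the transition state should be early, with a long forming bond.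

The change drawn is an attack of a small carbon radical at a carbon of a six-membered aromatic ring.

We fix the convention here: barriers start from the separated molecules, in gas-phase free energy (298 K, 1 atm, Grimme's treatment of low modes).

Behind the energies and structures stands OrbMol v2, a neural network potential.

So how high is the saddle point? The computation finds a 16.6 kcal/mol barrier. The barrier belongs to a single initial conformer.

The blind forecast of 17.5 kcal/mol for the barrier proved 0.9 kcal/mol too high.

We also set the product against the reactants, and the computation gives a -8.2 kcal/mol reaction energy, between the separated, relaxed molecules of the two sides.

Now we turn to the geometry around C2. As drawn, C2-C3 forms, and C8-C2 and C7-C2 each drop to a single bond. What do the ring bonds look like in the three pictures? On one side of C2 we write down C8-C2 measuring 1.39 Å at the path's start, C8-C2 measuring 1.41 Å in the transition structure and C8-C2 measuring 1.50 Å at the end of the path. On the other side we write down C7-C2 measuring 1.39 Å at the reactant end of the path, C7-C2 measuring 1.42 Å at the transition state and C7-C2 measuring 1.51 Å in the path's last minimum.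

That leaves the new bond itself, the one we have been circling. The optimised structures have C2-C3 at 1.54 Å at the product end, and beside it we put C2-C3 measuring 2.21 Å in the transition structure.

The guess of 2.28 Å for C2-C3 ended up 0.07 Å too long. The potential mimics ωB97M-V in def2-TZVPD. A shift fitted to DFT on steps of this kind raised the energy of the separated reactants by four tenths of a kcal/mol.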